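`Fc1ccc([N:2]=[N+:9]=[N-:4])cc1.O=C[CH:5]=[CH2:8]`

Let us start with what sits on the atoms that will react. N2 carries a phenyl ring with a fluorine para to the azide, N9 is the middle nitrogen, and N4 is the bare terminal nitrogen. C5 carries the aldehyde group, and C8 is a methylene end. Written out, the step is `Fc1ccc([N:2]=[N+:9]=[N-:4])cc1.O=C[CH:5]=[CH2:8]>>O=C[C@H:5]1[N:2](c2ccc(F)cc2)[N:9]=[N:4][CH2:8]1`. The step drawn here, read from left to right, is a 1,3-dipolar cycloaddition of an azide to an alkene. We see N2-C5 and N4-C8 form as new bonds, and C5-C8 and N2-N9 drop to single bonds. The new ring has five atoms: C5, N2, N9, N4 and C8. The transition state we are looking at is the one with the aldehyde's carbonyl group s-trans to the reacting C5-C8 double bond.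

What could we say from the drawing alone? The forecaster reasoned that the aldehyde group would draw electron density from C8. It reasoned that N4 would bond there, mistaking N4 for the more nucleophilic end of the azide, which is in fact the substituted nitrogen, N2. The azide would have to bend and the alkene would have to pyramidalize, and both should cost energy. The forecaster expected the supposed polar match between the partners to keep that cost in check. For the reaction energy, the forecaster reasoned that two pi bonds would be traded for two sigma bonds. It expected a downhill step, tempered by the lost conjugation between the aldehyde group and the alkene.

So how high is the climb? First our terms: energies are given in electronic energy at ωB97M-V/def2-TZVP//B3LYP-D3(BJ)/def2-SVP in the gas phase and a barrier is counted from the separated molecules, unless something else is named. The saddle point lies at a barrier of 17.7 kcal/mol in electronic energy above the separated molecules at ωB97M-V/def2-TZVP//B3LYP-D3(BJ)/def2-SVP in the gas phase. The blind forecast of 15.5 kcal/mol for the barrier in electronic energy above the separated molecules at ωB97M-V/def2-TZVP//B3LYP-D3(BJ)/def2-SVP in the gas phase turned out 2.2 kcal/mol too low.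

Now we walk through the kinds of energy, beginning from that bare electronic value. Next on the board goes a barrier of 18.9 kcal/mol in electronic energy with zero-point energy above the separated molecules at ωB97M-V/def2-TZVP//B3LYP-D3(BJ)/def2-SVP in the gas phase. Then comes a barrier of 18.3 kcal/mol in enthalpy above the separated molecules at ωB97M-V/def2-TZVP//B3LYP-D3(BJ)/def2-SVP in the gas phase. The free energy of activation is the difference in free energy between the saddle point and the separated molecules at a chosen temperature and standard state. For that quantity we write a barrier of 31.3 kcal/mol in free energy (harmonic, 1 atm) above the separated molecules at ωB97M-V/def2-TZVP//B3LYP-D3(BJ)/def2-SVP in the gas phase. Treating the low modes another way gives a barrier of 32.1 kcal/mol in free energy (low modes after Grimme, 1 atm) above the separated molecules at ωB97M-V/def2-TZVP//B3LYP-D3(BJ)/def2-SVP in the gas phase. Our last two entries in this column are a barrier of 29.4 kcal/mol in free energy (harmonic, 1 M) above the separated molecules at ωB97M-V/def2-TZVP//B3LYP-D3(BJ)/def2-SVP in the gas phase and a barrier of 30.2 kcal/mol in free energy (low modes after Grimme, 1 M) above the separated molecules at ωB97M-V/def2-TZVP//B3LYP-D3(BJ)/def2-SVP in the gas phase.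

Let us turn to the level of theory and compare across one row: one set of structures, the saddle point and the minima on both sides as optimised at B3LYP-D3(BJ)/def2-SVP, gives a barrier in electronic energy above the separated molecules in the gas phase of 11.1 kcal/mol at B3LYP-D3(BJ)/def2-SVP, 19.8 kcal/mol at M06-2X/def2-TZVP, 19.5 kcal/mol at ωB97X-D/def2-TZVP and 17.7 kcal/mol at ωB97M-V/def2-TZVP. We mark the gaps beside that row. With B3LYP-D3(BJ)/def2-SVP as the reference, M06-2X/def2-TZVP//B3LYP-D3(BJ)/def2-SVP gives a barrier, counted from the separated molecules, that is 8.7 kcal/mol higher, in electronic energy in the gas phase. On the next line, with B3LYP-D3(BJ)/def2-SVP as the reference, ωB97X-D/def2-TZVP//B3LYP-D3(BJ)/def2-SVP gives a barrier, counted from the separated molecules, that is 8.4 kcal/mol higher, in electronic energy in the gas phase.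

The continuum media go on the board last. The first entry says that going from the gas phase to a conductor-like polarizable continuum model of acetonitrile at B3LYP-D3(BJ)/def2-SVP, in electronic energy, raises the barrier, counted from the separated molecules, by 1.8 kcal/mol. A second treatment tells us that going from the gas phase to the SMD (solvation model based on density) continuum model of acetonitrile at B3LYP-D3(BJ)/def2-SVP, in electronic energy, moves the barrier, counted from the separated molecules, by 0.4 kcal/mol: the two values count as about the same. For the other solvent, going from the gas phase to the SMD (solvation model based on density) continuum model of toluene at B3LYP-D3(BJ)/def2-SVP, in electronic energy, moves the barrier, counted from the separated molecules, by 0.2 kcal/mol: the two values count as about the same.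

Finally, we ask where the step leads. The two sides differ by a reaction energy that comes to -27.2 kcal/mol in electronic energy between the separate, relaxed molecules of the two sides at ωB97M-V/def2-TZVP//B3LYP-D3(BJ)/def2-SVP in the gas phase. The blind forecast of -32.0 kcal/mol for the reaction energy in electronic energy between the separate, relaxed molecules of the two sides at ωB97M-V/def2-TZVP//B3LYP-D3(BJ)/def2-SVP in the gas phase turned out 4.8 kcal/mol too low. The path shows a reaction energy that comes to -22.6 kcal/mol in electronic energy between the minima at the two ends of the path at ωB97M-V/def2-TZVP//B3LYP-D3(BJ)/def2-SVP in the gas phase. The geometry's own level shows a reaction energy that comes to -17.8 kcal/mol in electronic energy between the minima at the two ends of the path at B3LYP-D3(BJ)/def2-SVP in the gas phase.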